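`C[C:9]#[N+:3][CH2-:2].[CH2:6]=[O:8]>>C[C:9]1=[N:3][CH2:2][O:8][CH2:6]1`

`C[C:9]#[N+:3][CH2-:2].C[CH:6]=[O:8]>>C[C:9]1=[N:3][CH2:2][O:8][C@H:6]1C`

One class holds both reactions shown: taken from left to right as drawn, either one is a 1,3-dipolar cycloaddition of a nitrile ylide to a carbonyl group.

The hydrogen member and the methyl member have the same nitrile ylide on the left-hand side, `[CH2-:2][N+:3]#[C:9]C`, with N3 between its end atoms C2 and C9, beside a carbonyl partner whose carbon is C6 and whose oxygen is O8. The right-hand side of each is one molecule with a five-membered ring of C9, N3, C2, O8 and C6. Two bonds form in each reaction: C9-C6 and C2-O8. C6-O8 drops to a single bond. The carbon-nitrogen triple bond of the ylide stands as a double bond in the ring, and the formal charges on N3 and C2 are gone. The one group that is changed sits on C6. The hydrogen member has the partner `[CH2:6]=[O:8]`, with a hydrogen at that place; the methyl member has `C[CH:6]=[O:8]`, with a methyl group there. On both sides of the reaction, that group is attached directly to C6, an atom whose bonds change.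

The reaction energies compared are electronic ones, from the single level B3LYP-D3(BJ)/def2-SVP; reaction energies are ranked with their signs, the more negative being the lower, and not ranked at 1.0 kcal/mol or less apart; for both members the reaction energy is taken between the separate, relaxed molecules of the two sides, right-hand side less left-hand side; reactants and products keep their gas-phase structures, and the solvent model is applied to these in a single-point calculation. The hydrogen member has a reaction energy of -61.4 kcal/mol in the gas phase, the methyl member one of -56.6 kcal/mol; the hydrogen member's reaction energy is the lower of the two, by 4.8 kcal/mol. For the reaction energy in a conductor-like polarizable continuum model of toluene the calculation returns -60.9 kcal/mol for the hydrogen member and -55.6 kcal/mol for the methyl member; the difference comes to 5.3 kcal/mol, and the lower value belongs to the hydrogen member. On paper, the methyl member's reaction forwards and the hydrogen member's backwards add up to an exchange, whose energy is the methyl member's reaction energy less the hydrogen member's. Putting the conductor-like model of toluene in place of the gas phase shifts the hydrogen member's reaction energy by +0.5 kcal/mol and the methyl member's by +1.0 kcal/mol; that takes the difference from +4.8 kcal/mol to +5.3 kcal/mol: a change of 0.5 kcal/mol. For this class the count runs over 35 pairs, which draw on 33 reactions: a pair's difference changes by a median of 0.1 kcal/mol, against 1.2 kcal/mol for a reaction energy alone, both as sizes; in eight pairs out of ten the change is 0.3 kcal/mol or less; ranking is possible in the gas phase for 25 pairs: in the conductor-like model of toluene the ranking comes out the same in 23, opposite in none, too close to call in 2; this pair is part of that count. Given a further pair from this class, the difference in the gas phase is kept as the estimate in the conductor-like model of toluene, with 0.3 kcal/mol either way covering eight cases out of ten; in 23 of the 25 ranked pairs the lower member stays the same; single reaction energies are shifted at least twice as much, 1.2 kcal/mol against 0.1 kcal/mol in the median; the accuracy of the continuum model is not what these counts test. For this pair the rule is off by 0.5 kcal/mol, a miss outside the 0.3 kcal/mol that covers eight pairs in ten; and the hydrogen member keeps the lower reaction energy from the gas phase to the conductor-like model of toluene.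

How often such an estimate holds was counted on some computed cases of the class; for further cases it may hold less often.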